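`CC(C)(C)[C:1]1=[CH:8][C@H:10]2[CH:2]=[CH:4][C@@H:3]1[CH2:5][CH2:7]2`

The bonds at stake are C10-C7 and C3-C5, the two that break, in this reaction: `CC(C)(C)[C:1]1=[CH:8][C@H:10]2[CH:2]=[CH:4][C@@H:3]1[CH2:5][CH2:7]2>>CC(C)(C)[c:1]1[cH:8][cH:10][cH:2][cH:4][cH:3]1.[CH2:5]=[CH2:7]`. The step drawn here, read from left to right, is a retro-Diels-Alder loss of an alkene from a bicyclooctadiene to an arene.

Now the reactant, read off the labels. C10 and C3 are the two bridgehead carbons, each carrying one hydrogen, and three bridges run between them. One bridge is the pair C8 and C1, joined by a double bond. Another is the pair C2 and C4, also joined by a double bond. The third is the saturated pair C7 and C5, two methylene carbons. Every ring of the drawn molecule has six atoms. C10 is bonded to C8, C2 and C7; C3 is bonded to C1, C4 and C5. The one substituent is the tert-butyl group, and it stands on C1, the alkene carbon bonded to bridgehead C3. C8, C2 and C4 each bear a hydrogen.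

C10-C7 and C3-C5 are the two bonds that tie the saturated bridge to the bridgeheads, and both break. Every other change falls on a bond that is already there. C5-C7 rises to a double bond, and that pair leaves as ethene, each carbon bearing two hydrogens. C10-C8, C10-C2, C1-C3 and C3-C4 are single as drawn and gain double-bond character. C8-C1 and C4-C2 are double as drawn and end as bonds of the new ring. New in the product is a benzene ring made of C1, C8, C10, C2, C4 and C3, with the tert-butyl group on C1 and a lone hydrogen on each of the other five.

The geometries come from B3LYP-D3(BJ)/def2-SVP; the barriers, electronic energies in the gas phase, count from the reactant at its lowest located minimum. Between B3LYP/def2-SVP and B3LYP-D3(BJ)/def2-SVP this step's barrier moves by -1.2 kcal/mol: from 31.5 kcal/mol to 30.3 kcal/mol. Among the 114 steps of its class computed alike the median move is -1.1 kcal/mol; between -1.5 kcal/mol and -0.8 kcal/mol lie eight of ten: this step lies inside that span. The barrier at B3LYP/def2-SVP with the class's median added came within 0.4 kcal/mol of the barrier at B3LYP-D3(BJ)/def2-SVP in eight of ten or more of these steps: allow for as much on a next step of the class. For this step too the sum came within the allowance: 30.4 kcal/mol, 0.1 kcal/mol from its barrier at B3LYP-D3(BJ)/def2-SVP; with nothing added the two barriers lie 1.2 kcal/mol apart; this step is one of the 114 steps counted.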